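Let us start with what is drawn on the board. The ketone `C[C:9](=O)[CH:2](C)C` has its carbonyl carbon C9 between a methyl group and the carbon C2, and C2 carries two methyl groups and one hydrogen of its own. The partner is `O[OH:8]`: two oxygens joined to each other, each with a hydrogen, and we label one oxygen O8 and its hydrogen H8. On the product side we have `C[CH2:2]C` and `C[C:9](=O)[O:8]O`. Reading one side against the other, four bonds change. C2-C9 breaks and O8-H8 breaks. C9-O8 forms and C2-H8 forms. The four reacting atoms C9, O8, H8 and C2 close a ring of four atoms at the transition state, with the hydrogen at one corner.

Now, what would one say with only this drawing at hand? The forecaster reasoned that a neutral peroxide oxygen should be a weak nucleophile toward a ketone carbonyl. It reasoned that C2 has no stabilising group as a leaving carbon, so that C2 would have to take up the hydrogen while still attached to C9. The forecaster thought that the two methyl groups on C2 would disfavour negative charge there, and it expected a barrier beyond thermal reach. For the sequence, the forecaster expected the oxygen attack on C9 to open the path, since that motion should cost the least and should loosen the bond from C9 to C2. The hydrogen would move only afterwards, in the forecaster's view, with O8-H8 stretching earlier than C2-H8 is made. The forecaster concluded that the transition state would be late, since the carbon-carbon cleavage and the hydrogen transfer should be the hard part. It pictured a path in two stages through one transition state, with addition expected ahead of fragmentation.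

Let us walk the computed path. Two conventions as we begin: energies are given in electronic energy at B3LYP-D3(BJ)/def2-SVP in the gas phase, unless something else is named, and a barrier is counted from the complex of the two partners. Also, the charges are IAO charges and the bond orders are of Wiberg's kind, in the IAO basis.

We stop on the way up and look at all four edges of the ring: at 24% of the stretch of the path in which the bonds change the electronic energy at B3LYP-D3(BJ)/def2-SVP in the gas phase is 58.4 kcal/mol above the complex of the two partners, with C2-H8 at 1.61 Å (bond order 0.14), C9-O8 at 2.02 Å (0.20), O8-H8 at 1.05 Å (0.62), C2-C9 at 2.01 Å (0.57). Where is the top from here? In the calculation, the transition state comes at 32% of the stretch of the path in which the bonds change. The height of that top is a 67.5 kcal/mol barrier in electronic energy above the complex of the two partners at B3LYP-D3(BJ)/def2-SVP in the gas phase. On the same geometry, the second functional yields a 73.0 kcal/mol barrier in electronic energy above the complex of the two partners at ωB97M-V/def2-TZVP//B3LYP-D3(BJ)/def2-SVP in the gas phase. Regarding that height, the blind forecast of 58.0 kcal/mol for the barrier in electronic energy above the complex of the two partners at B3LYP-D3(BJ)/def2-SVP in the gas phase came out 9.5 kcal/mol too low. As for where the top sits, the blind forecast that the transition state would be late does not hold: judged by how far the bond changes have come, the transition state is central.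

Next we go over the top and ask what remains of the old bonds, and how the carbon-oxygen edge of the ring stands on the product side: at 74% of the stretch of the path in which the bonds change the electronic energy at B3LYP-D3(BJ)/def2-SVP in the gas phase is 37.2 kcal/mol above the complex of the two partners, with C2-H8 at 1.07 Å (bond order 0.80), C9-O8 at 1.67 Å (0.70), O8-H8 at 1.82 Å (0.02), C2-C9 at 2.45 Å (0.05).

What does this mean for the sequence of the four changes? For the carbon-carbon bond and the new carbon-oxygen bond the calculation is clear: along the path C2-C9 changes before C9-O8. The oxygen's two bonds can be ranked too: along the path C9-O8 lags behind O8-H8. So the forecast that the oxygen attack on C9 would open the path, with the hydrogen moving only afterwards, does not hold. For the two bonds to the hydrogen, the blind forecast that O8-H8 would change before C2-H8 along the path has the numbers leaning in its favour: the bond orders put O8-H8 ahead, though not by enough on every measure for a firm call. The forecast that the path would run in two stages does not hold: along the path the bonds change in one stage.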